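`CO[C:3]1=[N:9][C@H:4](OC(C)(C)C)[CH2:2]1`

Start with the ring in the drawing, which has four atoms. Going round it we meet C3, N9, C4 and C2. C3 carries a methoxy group and is double-bonded to N9. C4 carries a tert-butoxy group and one hydrogen. C2 is a plain methylene carbon bonded to both C3 and C4. So the two oxygen groups sit on the two ring carbons on either side of N9. The step as drawn is `CO[C:3]1=[N:9][C@H:4](OC(C)(C)C)[CH2:2]1>>CO[C:3](/[N:9]=[CH:4]/OC(C)(C)C)=[CH2:2]`. The step drawn here, read from left to right, is a four-electron ring opening of a 1-azetine.

Now lay the two ends side by side. C2-C4 breaks, and the ring is gone. C2-C3 rises to a double bond, N9-C4 rises to a double bond, and C3-N9 drops to a single bond. The open chain has a methylene end on C3, and each oxygen group stays on its own carbon.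

For a chemist who wants to use this ring, several questions are open. How high is the barrier? From which point is it counted? How far does the number move with the method used for the energy, and with the surroundings of the molecule?

First the convention: unless something else is named, an energy here is an electronic energy at ωB97M-V/def2-TZVP on geometries from B3LYP-D3(BJ)/def2-SVP in the gas phase, and a barrier is counted from the reactant at its lowest located minimum. The step faces a 27.8 kcal/mol barrier in electronic energy above the reactant at its lowest located minimum at ωB97M-V/def2-TZVP//B3LYP-D3(BJ)/def2-SVP in the gas phase.

The same saddle point can be counted from a second starting point. From there the calculation arrives at a 23.7 kcal/mol barrier in electronic energy above the minimum at the reactant end of the path at ωB97M-V/def2-TZVP//B3LYP-D3(BJ)/def2-SVP in the gas phase.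

Next comes the method, with the structures left untouched. Side by side, the barrier in electronic energy above the reactant at its lowest located minimum in the gas phase, always with the saddle point and the minima on both sides as optimised at B3LYP-D3(BJ)/def2-SVP, comes to 23.6 kcal/mol at B3LYP-D3(BJ)/def2-SVP, 23.3 kcal/mol at B3LYP-D3(BJ)/def2-TZVP, 27.7 kcal/mol at M06-2X/6-311+G(d,p) and 27.8 kcal/mol at ωB97M-V/def2-TZVP. Now take the method that supplied the geometries as the reference. Going from B3LYP-D3(BJ)/def2-SVP to B3LYP-D3(BJ)/def2-TZVP//B3LYP-D3(BJ)/def2-SVP, in electronic energy in the gas phase, moves the barrier, counted from the reactant at its lowest located minimum, by 0.4 kcal/mol, which counts as about the same. A second comparison uses the same reference: going from B3LYP-D3(BJ)/def2-SVP to M06-2X/6-311+G(d,p)//B3LYP-D3(BJ)/def2-SVP, in electronic energy in the gas phase, raises the barrier, counted from the reactant at its lowest located minimum, by 4.1 kcal/mol.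

The surroundings come last. Going from the gas phase to a conductor-like polarizable continuum model of acetonitrile at B3LYP-D3(BJ)/def2-SVP, in electronic energy, moves the barrier, counted from the reactant at its lowest located minimum, by 0.7 kcal/mol, which counts as about the same. Beside that stands a second treatment of the same solvent: going from the gas phase to the SMD (solvation model based on density) continuum model of acetonitrile at B3LYP-D3(BJ)/def2-SVP, in electronic energy, raises the barrier, counted from the reactant at its lowest located minimum, by 1.3 kcal/mol. One further solvent remains: going from the gas phase to a conductor-like polarizable continuum model of toluene at B3LYP-D3(BJ)/def2-SVP, in electronic energy, moves the barrier, counted from the reactant at its lowest located minimum, by 0.4 kcal/mol, which counts as about the same.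

Where does the step lead? The step has a reaction energy in electronic energy between the minima at the two ends of the path at ωB97M-V/def2-TZVP//B3LYP-D3(BJ)/def2-SVP in the gas phase that comes to -5.7 kcal/mol. The path shows a reaction energy in electronic energy between the minima at the two ends of the path at B3LYP-D3(BJ)/def2-SVP in the gas phase that comes to -10.5 kcal/mol.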